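In `[N-:7]=[N+:3]=[O:9].C[C:2](C)=[CH:5]C1CCC1>>C[C:2]1(C)[O:9][N:3]=[N:7][C@H:5]1C1CCC1`, two methyl groups sit on the alkene carbon C2, and the alkene carbon C5 carries one hydrogen and a cyclobutyl group, joined to C5 through one of its four ring carbons. The step drawn here, read from left to right, is a 1,3-dipolar cycloaddition of nitrous oxide to an alkene. Nitrous oxide is an open chain of three atoms: N3 stands in the middle with a formal positive charge, N7 stands at one end with a formal negative charge, and O9 stands at the other end with no formal charge. The oxygen end O9 bonds to the dimethyl-substituted carbon: O9-C2 forms. The nitrogen end N7 bonds to the cyclobutyl-bearing carbon: N7-C5 forms. C2-C5 drops to a single bond, and O9-N3 drops to a single bond. The product is a neutral five-membered ring with the sequence C2, O9, N3, N7, C5, and a double bond joins N3 and N7 within it. C5 is drawn there as a stereocentre. A barrier is counted from the separated molecules; all barriers rest on electronic energies from B3LYP-D3(BJ)/def2-SVP; nothing was optimised in a solvent model: the gas-phase geometries are kept, and the energy in such a model is computed on them as they are. For this step a barrier of 21.3 kcal/mol in a conductor-like polarizable continuum model of acetonitrile stands beside one of 20.1 kcal/mol in the SMD (solvation model based on density) continuum model of acetonitrile, a shift of -1.2 kcal/mol with the change of model. In the class as counted, 284 steps, eight of ten shifts lie from -1.9 kcal/mol to -1.2 kcal/mol, around a median of -1.5 kcal/mol; this step, itself counted, lies at the upper edge of that span. For a further step that belongs to this class, the barrier in the SMD model of acetonitrile is estimated as the one in the conductor-like model of acetonitrile less 1.5 kcal/mol; the margin on that is 0.4 kcal/mol (so far does the span reach from its median); the margin takes up the spread of the shift: how near a continuum model comes to a real solvent is another matter. Taking this step as the case, 21.3 kcal/mol less 1.5 kcal/mol is 19.8 kcal/mol; in the SMD model of acetonitrile the calculation finds 20.1 kcal/mol, so that 0.3 kcal/mol lies between the two, inside the margin; the barrier in the conductor-like model of acetonitrile, left as it is, lies 1.2 kcal/mol from the value computed in the SMD model of acetonitrile.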